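Student: In this allyl cyanate, how does the cyanate group get from the oxygen end onto the other end of the allyl unit, and what does the trip cost?

Start with the reactant as it is drawn, `C[C@H:7]([CH:9]=[CH2:8])[O:6][C:2]#[N:1]`. The carbon C7 carries a methyl group, a vinyl group made of C9 and C8, and the oxygen O6. O6 is joined to C2, and C2 holds a triple bond to N1. Now read the product, `C/[CH:7]=[CH:9]/[CH2:8][N:1]=[C:2]=[O:6]`. The nitrogen N1 is attached to C8, the oxygen O6 is attached to C2 alone, and the double bond of the carbon chain stands between C7 and C9.

Comparing the two drawings gives the list of changes. N1-C8 forms. O6-C7 breaks. C2-O6 rises to a double bond, and so does C7-C9. N1-C2 drops to a double bond, and C9-C8 drops to a single bond. Count the atoms involved: N1, C2, O6, C7, C9 and C8. At the transition state the reacting atoms form a ring of six atoms.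

That leaves open questions. Where do the atoms stand, and what is the energy, at the start of the stretch in which the bonds change? Where on that stretch does the transition state lie? Do N1-C8 and O6-C7 change side by side or one after the other? And how high is the barrier?

Two conventions are needed for the walk. For the energies, barriers are counted from the minimum at the reactant end of the path; unless something else is named they are given in electronic energy, in the gas phase, at B3LYP-D3(BJ)/def2-SVP. For the bonds, bond orders are Wiberg bond orders in the IAO basis.

Begin at the reactant end and look at the distance from nitrogen to the end of the vinyl group and at the link from oxygen to the allyl carbon. In the computed path, 2% into the stretch of the path in which the bonds change, the electronic energy at B3LYP-D3(BJ)/def2-SVP in the gas phase stands at 5.7 kcal/mol above the minimum at the reactant end of the path; N1-C8 is 2.81 Å long (bond order 0.02), O6-C7 is 1.57 Å long (0.74).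

Next, the top of the path. The calculation finds that the transition state comes at 34% of the stretch of the path in which the bonds change. The height there is a barrier of 13.1 kcal/mol in electronic energy above the minimum at the reactant end of the path at B3LYP-D3(BJ)/def2-SVP in the gas phase. On the same geometries, a second method yields a barrier of 17.8 kcal/mol in electronic energy above the minimum at the reactant end of the path at ωB97M-V/def2-TZVP//B3LYP-D3(BJ)/def2-SVP in the gas phase.

Past the top, keep your eye on the same two distances and their bond orders, and read them against each other. There, 51% into the stretch of the path in which the bonds change, the electronic energy at B3LYP-D3(BJ)/def2-SVP in the gas phase stands at 10.7 kcal/mol above the minimum at the reactant end of the path; N1-C8 is 2.21 Å long (bond order 0.34), O6-C7 is 2.25 Å long (0.17).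

That brings us to your question about the sequence of the two events, the oxygen letting go of C7 and the nitrogen taking hold of C8. As for the sequence, along the path N1-C8 lags behind O6-C7.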